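Look at the drawing with me: `CC[N:5]=[N+:9]=[N-:7].C[C:3]#[C:4]c1ccoc1>>CC[n:5]1[n:9][n:7][c:3](C)[c:4]1-c1ccoc1`. What sits on the reacting atoms? You find an ethyl group on N5 of the azide, a methyl group on C3 of the alkyne and a 3-furyl ring on C4. Two bonds form: N5-C4 and N7-C3.

Now change one thing. The second member has an oxazol-2-yl ring on C4, as in `C[C:3]#[C:4]c1ncco1`, and the azide and the methyl group stay as they were. Where does the change sit? Directly on C4, an atom that takes on a new bond to N5.

What would you expect from the structures alone? The forecaster reasoned that the 3-furyl ring would pull little charge from the triple bond. It thought the oxazol-2-yl ring would withdraw electrons through its carbon between ring nitrogen and ring oxygen. It reasoned that the azide would donate into the pi antibond of the alkyne and that a lower acceptor level would bring a lower barrier. The forecaster expected the orientation drawn here to eat into that advantage without reversing the ordering. The forecaster expected the oxazol-2-yl member to have the lower barrier and guessed a figure for the gap.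

What follows is electronic energy at ωB97M-V/def2-TZVP on geometries from B3LYP-D3(BJ)/def2-SVP in the gas phase, with each barrier counted from the complex of the two partners, wherever nothing else is named. The blind forecast that the oxazol-2-yl member would have the lower barrier holds: the barrier in electronic energy above the complex of the two partners at ωB97M-V/def2-TZVP//B3LYP-D3(BJ)/def2-SVP in the gas phase for the oxazol-2-yl member, 23.2 kcal/mol, is lower than that for the 3-furyl member, 25.6 kcal/mol. In the calculation, the barrier in electronic energy above the complex of the two partners at ωB97M-V/def2-TZVP//B3LYP-D3(BJ)/def2-SVP in the gas phase of the oxazol-2-yl member lies 2.4 kcal/mol below that of the 3-furyl member. The blind forecast of 2.0 kcal/mol for the gap by which the oxazol-2-yl member would lie below the other, both barriers taken in electronic energy above the complex of the two partners at ωB97M-V/def2-TZVP//B3LYP-D3(BJ)/def2-SVP in the gas phase, came out 0.4 kcal/mol too small, which counts as a hit.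

Now go to each transition state. Bond orders are Wiberg bond orders in the IAO basis, at B3LYP-D3(BJ)/def2-SVP. Which bond do you ask about first? The one on the changed carbon, N5-C4, with its partner N7-C3 beside it. N5-C4 at the transition state of the 3-furyl member, 2.23 Å, is longer than N7-C3, 2.15 Å, and N5-C4 at the transition state of the oxazol-2-yl member, 2.20 Å, and N7-C3, 2.18 Å, are about the same. The two members are about the same in the N7-C3 distance, the share of its change in bond order that N5-C4 has made and the share of its change in bond order that N7-C3 has made, all at the transition state.

How evenly do the two bonds move in each member? At the transition state of the 3-furyl member, N7-C3 and N5-C4 are about equally far along, and N5-C4 and N7-C3 are about equally far along at the transition state of the oxazol-2-yl member. And where on the path do these structures stand? The transition state is early in both members.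

Where does the step end? The reaction energy in electronic energy between the minima at the two ends of the path at ωB97M-V/def2-TZVP//B3LYP-D3(BJ)/def2-SVP in the gas phase for the oxazol-2-yl member, -72.3 kcal/mol, is lower than that for the 3-furyl member, -67.5 kcal/mol.

You have one more pair to compare for yourself. The 3-furyl member also shows a barrier for the 3-furyl member of 22.3 kcal/mol in electronic energy above the complex of the two partners at B3LYP-D3(BJ)/def2-SVP in the gas phase. The oxazol-2-yl member shows a barrier for the oxazol-2-yl member of 19.5 kcal/mol in electronic energy above the complex of the two partners at B3LYP-D3(BJ)/def2-SVP in the gas phase.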